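`CC[C:2]([CH:8]=[CH2:4])=[CH2:9].O=C[C:1](Br)=[CH2:5]`

I start with the bonds. C4-C5 forms. C9-C1 forms. These are the two new bonds between the diene `[CH2:4]=[CH:8][C:2](=[CH2:9])CC` and the alkene `[CH2:5]=[C:1](Br)C=O`. With them, C4-C8 drops to a single bond, C2-C9 drops to a single bond, and C5-C1 drops to a single bond. C8-C2 rises to a double bond. I check this against the labelled reaction, `CC[C:2]([CH:8]=[CH2:4])=[CH2:9].O=C[C:1](Br)=[CH2:5]>>CC[C:2]1=[CH:8][CH2:4][CH2:5][C@:1](Br)(C=O)[CH2:9]1`. Good. The product `CC[C:2]1=[CH:8][CH2:4][CH2:5][C@:1](Br)(C=O)[CH2:9]1` holds a ring of six carbons as drawn. C1 carries the bromine and the aldehyde group. C2 carries the ethyl group.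

Now the saddle point. The reacting atoms form a ring of six atoms there. The diene is s-cis and the approach is endo. The geometry was optimised at B3LYP-D3(BJ)/def2-SVP in the gas phase. The minima on both sides come from that same optimisation. Every further level is a single point on these geometries.

What is open? How high is the barrier at the geometry's own level? What does each further level give for it? And what comes back once the ring has closed?

I fix the convention before any energy: barriers are counted from the separated molecules; unless something else is named they are given in electronic energy, in the gas phase, at B3LYP-D3(BJ)/def2-SVP.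

I take the geometry's own level as my reference. The saddle point has a barrier in electronic energy above the separated molecules at B3LYP-D3(BJ)/def2-SVP in the gas phase that comes to 6.4 kcal/mol. The product side stands at a reaction energy in electronic energy between the separate, relaxed molecules of the two sides at B3LYP-D3(BJ)/def2-SVP in the gas phase that comes to -50.0 kcal/mol.

Next I keep the name of the functional and change the basis set. I find a barrier in electronic energy above the separated molecules at B3LYP-D3(BJ)/6-31G(d)//B3LYP-D3(BJ)/def2-SVP in the gas phase that comes to 5.9 kcal/mol. As for the shift, set against B3LYP-D3(BJ)/def2-SVP, B3LYP-D3(BJ)/6-31G(d)//B3LYP-D3(BJ)/def2-SVP moves the barrier, counted from the separated molecules, by 0.5 kcal/mol, which counts as about the same, both in electronic energy in the gas phase.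

Then I keep the basis set of the geometry and change the other part of the name. That leaves a barrier in electronic energy above the separated molecules at PBE0-D3(BJ)/def2-SVP//B3LYP-D3(BJ)/def2-SVP in the gas phase that comes to 4.5 kcal/mol. Here set against B3LYP-D3(BJ)/def2-SVP, PBE0-D3(BJ)/def2-SVP//B3LYP-D3(BJ)/def2-SVP lowers the barrier, counted from the separated molecules, by 1.9 kcal/mol, both in electronic energy in the gas phase. For the reaction energy I note a reaction energy in electronic energy between the separate, relaxed molecules of the two sides at PBE0-D3(BJ)/def2-SVP//B3LYP-D3(BJ)/def2-SVP in the gas phase that comes to -59.7 kcal/mol.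

Two levels remain, and they share one basis set. I take them one at a time. On the same geometries I obtain a barrier in electronic energy above the separated molecules at M06-2X/def2-TZVP//B3LYP-D3(BJ)/def2-SVP in the gas phase that comes to 13.5 kcal/mol. On the shift, set against B3LYP-D3(BJ)/def2-SVP, M06-2X/def2-TZVP//B3LYP-D3(BJ)/def2-SVP raises the barrier, counted from the separated molecules, by 7.2 kcal/mol, both in electronic energy in the gas phase. The remaining level has a barrier in electronic energy above the separated molecules at ωB97X-D/def2-TZVP//B3LYP-D3(BJ)/def2-SVP in the gas phase that comes to 14.5 kcal/mol. For this one, set against B3LYP-D3(BJ)/def2-SVP, ωB97X-D/def2-TZVP//B3LYP-D3(BJ)/def2-SVP raises the barrier, counted from the separated molecules, by 8.1 kcal/mol, both in electronic energy in the gas phase.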